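`C[C@H:7](c1cccc(F)c1)/[CH:2]=[CH:4]\[CH:1]=[CH2:6]`

Start with the bonds, and follow the labels with me. H7-C7 breaks and H7-C6 forms. That is the whole traffic in atoms: one hydrogen leaves the carbon that also carries the methyl group and the fluorophenyl ring, and it arrives at the methylene end of the chain. Here is the reactant, `C[C@H:7](c1cccc(F)c1)/[CH:2]=[CH:4]\[CH:1]=[CH2:6]`, and here is what it turns into, `C/[C:7](c1cccc(F)c1)=[CH:2]/[CH:4]=[CH:1]\[CH3:6]`.

What happens to the chain between those two carbons? Read it off the drawings. C7-C2 rises to a double bond, C2-C4 drops to a single bond, C4-C1 rises to a double bond, and C1-C6 drops to a single bond. The two double bonds of the chain each move over by one position, and C7 ends up as an alkene carbon attached directly to the ring. You see that C7 no longer bears a hydrogen, so its stereocentre is gone in the product, while C6 has become a methyl group.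

Now you want an energy, and an energy always belongs to a method. For everything I quote today, the level is B3LYP-D3(BJ)/def2-SVP in the gas phase and the energies are given in electronic energy, unless something else is named; a barrier is counted from the reactant at its lowest located minimum. The saddle point and the minima on both sides were optimised at that level, and the other levels are single points on those same structures.

So here are the questions for you to keep open. How high is the climb for this hydrogen shift at the geometry's own level? What do the other two levels give for the same saddle point? And by how much does each of them differ from the starting value?

Take the barriers before anything else: the barrier in electronic energy above the reactant at its lowest located minimum in the gas phase, always with the saddle point and the minima on both sides as optimised at B3LYP-D3(BJ)/def2-SVP, comes to 33.3 kcal/mol at B3LYP-D3(BJ)/def2-SVP, 36.4 kcal/mol at B3LYP/def2-SVP and 36.3 kcal/mol at M06-2X/6-31G(d).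

What about the two ends of the step? At the geometry's own level the calculation finds a -6.6 kcal/mol reaction energy in electronic energy between the separate, relaxed molecules of the two sides at B3LYP-D3(BJ)/def2-SVP in the gas phase. The next level in our order yields a -6.8 kcal/mol reaction energy in electronic energy between the separate, relaxed molecules of the two sides at B3LYP/def2-SVP//B3LYP-D3(BJ)/def2-SVP in the gas phase. From the third level you get a -6.6 kcal/mol reaction energy in electronic energy between the separate, relaxed molecules of the two sides at M06-2X/6-31G(d)//B3LYP-D3(BJ)/def2-SVP in the gas phase.

Now the shifts, in the same order of levels. For the barrier, going from B3LYP-D3(BJ)/def2-SVP to B3LYP/def2-SVP//B3LYP-D3(BJ)/def2-SVP, in electronic energy in the gas phase, raises the barrier, counted from the reactant at its lowest located minimum, by 3.1 kcal/mol. And for the remaining level, going from B3LYP-D3(BJ)/def2-SVP to M06-2X/6-31G(d)//B3LYP-D3(BJ)/def2-SVP, in electronic energy in the gas phase, raises the barrier, counted from the reactant at its lowest located minimum, by 3.0 kcal/mol.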